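`c1ccc(OC)c(OC[C@@H:5]2SC[CH2:4][N:1]2[C:2]([C:3](C)(C)C)=[O:6])c1`

Look first at what stays the same on both sides of this step: the five-membered ring of sulfur, nitrogen and carbon, the tertiary butyl group on C2, and the arm on C5, where a methylene and an ether oxygen lead to a benzene ring with a methoxy group on the neighbouring ring carbon. Here is the molecule: `c1ccc(OC)c(OC[C@@H:5]2SC[CH2:4][N:1]2[C:2]([C:3](C)(C)C)=[O:6])c1`.

No bond forms or breaks: this is a rotation around the carbon-nitrogen bond in a tertiary amide. What moves? C2 swings about C2-N1, carrying O6 and the tertiary butyl group with it, while N1 stays tied to its ring neighbours, C4 and C5. Geometries and energies were taken from OrbMol v2 (a neural network potential). Those neighbours differ: C5 bears the arm, and C4 is a bare methylene. The drawing leaves three things open: which neighbour faces O6, what happens to the axis, and how nitrogen responds.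

Which neighbour sits beside O6? The side of O6 is held by C5 before the turn and by C4 after the turn. Now follow the two dihedral angles. The dihedral angle O6-C2-N1-C4 runs from about -175° through 60° in the transition state to about -10°. The dihedral angle O6-C2-N1-C5 passes from about -5° before the turn to -63° in the transition state and to about -165° after the turn. At the transition state both groups on N1 lean toward O6, one on each face of the carbonyl plane.

And the axis itself? At the saddle point C2-N1 measures 1.45 Å; it is 1.37 Å before the turn and 1.38 Å after the turn. What does nitrogen do? At the transition state the angle sum at N1 comes to about 335°; it is 359° before the turn and 355° after the turn. What about the other bonds at C2? At the saddle point C2-O6 is 1.20 Å; it is 1.22 Å before the turn and 1.22 Å after the turn. C2-C3 goes from 1.54 Å before the turn to 1.52 Å at the saddle point and to 1.54 Å after the turn. OrbMol v2 approximates ωB97M-V with def2-TZVPD.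

Now you can turn to the energies. Barriers start from the starting minimum, as gas-phase electronic energy. The turn takes an 11.8 kcal/mol barrier. The barrier rests on a single initial conformer. Where does the path end? The second minimum sits 2.9 kcal/mol above the first. Leaving that minimum takes a barrier of 8.9 kcal/mol for the way back. Just one of the two ways over the top was followed.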